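What can be read off the drawing before anything is trusted? In `[CH2:6]=[N+:1]=[N-:4].CC(=O)c1ccc([C:8]#[C:3]C)cc1>>CC(=O)c1ccc([C:8]2=[C:3](C)[CH2:6][N:1]=[N:4]2)cc1` the methylene end C6 of diazomethane meets C3, the alkyne carbon that bears a methyl group. The terminal nitrogen N4 meets C8, the alkyne carbon that bears the 4-acetylphenyl group. The second reaction, `[CH2:6]=[N+:1]=[N-:4].C[C:3]#[C:8]C(F)F>>C[C:3]1=[C:8](C(F)F)[N:4]=[N:1][CH2:6]1`, carries the same labels, with a difluoromethyl group on C8 in place of the aryl ring. Two bonds form, C6-C3 and N4-C8, and each product holds a five-membered ring. The one group that varies sits directly on an atom that takes a new bond.

What would one expect from these structures alone? Diazomethane should act as the electron-rich partner, and the forecaster reasoned that the rate would depend on how well the alkyne takes up electron density. Some negative charge should build on C8. The forecaster reasoned that the 4-acetylphenyl group would spread this charge through the ring onto the carbonyl oxygen. It thought the two fluorines would withdraw only through the bonds, with a weaker effect than the conjugated aryl ketone. The forecaster concluded that the 4-acetylphenyl member would have the lower barrier, and it guessed how wide the gap would be.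

Unless something else is named, an energy here is an electronic energy at ωB97M-V/def2-TZVP on geometries from B3LYP-D3(BJ)/def2-SVP in the gas phase and a barrier is counted from the complex of the two partners. The blind forecast that the 4-acetylphenyl member would have the lower barrier does not hold: the barrier in electronic energy above the complex of the two partners at ωB97M-V/def2-TZVP//B3LYP-D3(BJ)/def2-SVP in the gas phase for the 4-acetylphenyl member, 22.2 kcal/mol, is higher than that for the difluoromethyl member, 19.0 kcal/mol. On the size of the gap, the blind forecast of 2.0 kcal/mol for the gap by which the 4-acetylphenyl member would lie below the other, both barriers taken in electronic energy above the complex of the two partners at ωB97M-V/def2-TZVP//B3LYP-D3(BJ)/def2-SVP in the gas phase, came out 5.2 kcal/mol too large.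

How large is the effect of the swap, counted from one member to the other? The barrier in electronic energy above the complex of the two partners at ωB97M-V/def2-TZVP//B3LYP-D3(BJ)/def2-SVP in the gas phase of the 4-acetylphenyl member lies 3.2 kcal/mol above that of the difluoromethyl member. How much hangs on the method? The 4-acetylphenyl member has a barrier for the 4-acetylphenyl member of 19.6 kcal/mol in electronic energy above the complex of the two partners at B3LYP-D3(BJ)/def2-SVP in the gas phase. The difluoromethyl member has a barrier for the difluoromethyl member of 17.8 kcal/mol in electronic energy above the complex of the two partners at B3LYP-D3(BJ)/def2-SVP in the gas phase.

The barriers say nothing yet about the bonds, so each has to be examined in turn. The varied group stands on C8. What, then, of N4-C8, the bond that closes at that atom? N4-C8 at the transition state of the difluoromethyl member, 2.35 Å, is shorter than that bond at the transition state of the 4-acetylphenyl member, 2.51 Å. And C6-C3, at the methyl-bearing carbon? C6-C3 at the transition state of the difluoromethyl member, 2.24 Å, is longer than that bond at the transition state of the 4-acetylphenyl member, 2.15 Å.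

Distances alone leave open how far each bond has come in its change of order. Bond orders are Wiberg bond orders in the IAO basis, at B3LYP-D3(BJ)/def2-SVP. C6-C3 is further along than N4-C8 at the transition state of the 4-acetylphenyl member. Set side by side, the two members are about the same in the share of its change in bond order that C6-C3 has made and the share of its change in bond order that N4-C8 has made, all at the transition state. As for the position on the path, the transition state is early in both members.

Where does the step end? The reaction energy in electronic energy between the minima at the two ends of the path at ωB97M-V/def2-TZVP//B3LYP-D3(BJ)/def2-SVP in the gas phase for the difluoromethyl member, -54.7 kcal/mol, is lower than that for the 4-acetylphenyl member, -51.4 kcal/mol.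

Does the C6-C3 distance go along with the barrier here?

In this pair the lower barrier in electronic energy above the complex of the two partners at ωB97M-V/def2-TZVP//B3LYP-D3(BJ)/def2-SVP in the gas phase goes with the longer C6-C3 distance at the transition state.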